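In `[CH2:2]=[CH:7][C@@H:1](C)[O:9][C:5](=[CH2:6])OC` the carbon C1 carries a methyl group, the oxygen O9 and C7, whose double bond runs to the methylene end C2. In `[CH2:2]=[CH:7][C@@H:1](Cl)[O:9][C:5](=[CH2:6])OC` a chlorine atom stands on C1 in place of that methyl group, and the remaining atoms are the same. Beyond O9 lies C5, which bears a methoxy group and a double bond to the methylene end C6.

Which bonds change? C6-C2 forms and O9-C1 breaks. C5-O9 rises to a double bond and C1-C7 rises to a double bond. C6-C5 drops to a single bond, and C7-C2 drops to a single bond. The products are `C/C=C\CCC(=O)OC` and `COC(=O)CC/C=C\Cl`. The varied group sits on an atom of the bond that breaks.

What should that group do to the barrier? The forecaster reasoned that C1 would take on partial positive charge at the transition state. It expected a methyl group there to stabilise that charge through electron donation. It expected a chloro group to destabilise that charge through inductive withdrawal. It judged the donation from the chlorine lone pairs to be weak. The forecaster concluded that the methyl member would have the lower barrier by a moderate margin.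

Barriers are counted from the reactant at its lowest located minimum; unless something else is named they are given in electronic energy, in the gas phase, at ωB97M-V/def2-TZVP//B3LYP-D3(BJ)/def2-SVP. On the direction of the effect, the blind forecast that the methyl member would have the lower barrier holds: the barrier in electronic energy above the reactant at its lowest located minimum at ωB97M-V/def2-TZVP//B3LYP-D3(BJ)/def2-SVP in the gas phase for the methyl member, 27.1 kcal/mol, is lower than that for the chloro member, 30.9 kcal/mol. In the calculation, the barrier in electronic energy above the reactant at its lowest located minimum at ωB97M-V/def2-TZVP//B3LYP-D3(BJ)/def2-SVP in the gas phase of the methyl member lies 3.8 kcal/mol below that of the chloro member. Concerning the size of that gap, the blind forecast of 2.5 kcal/mol for the gap by which the methyl member would lie below the other, both barriers taken in electronic energy above the reactant at its lowest located minimum at ωB97M-V/def2-TZVP//B3LYP-D3(BJ)/def2-SVP in the gas phase, came out 1.3 kcal/mol too small, which counts as a hit.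

What do the transition states look like? At each one the reacting atoms form a ring of six atoms in a boat. By bond order is meant the Wiberg bond order in the IAO basis, by charge the IAO charge, at B3LYP-D3(BJ)/def2-SVP. The varied group stands on C1, and the bond to ask about is O9-C1, set beside C6-C2. O9-C1 is further along than C6-C2 at the transition state of the methyl member, and at the transition state of the chloro member, O9-C1 is further along than C6-C2. The transition state is early in both members, and the two members are about the same in the mean share of their change in bond order that the two forming and breaking bonds have made, the charge on C6, the charge on C2 and the synchronicity, all at the transition state.

What charges sit on the two ends of the breaking bond? The methyl member shows a charge of -0.46 e on O9 at the transition state of the methyl member, and the chloro member shows a charge of -0.44 e on O9 at the transition state of the chloro member. At the carbon end, the charge on C1 at the transition state of the chloro member, 0.01 e, is more negative than that at the transition state of the methyl member, 0.05 e.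

Where does the step end? For the two products, the reaction energy in electronic energy between the separate, relaxed molecules of the two sides at ωB97M-V/def2-TZVP//B3LYP-D3(BJ)/def2-SVP in the gas phase for the chloro member, -35.8 kcal/mol, and that for the methyl member, -35.6 kcal/mol, are about the same. For a second look at the barriers, the barrier in electronic energy above the reactant at its lowest located minimum at B3LYP-D3(BJ)/def2-SVP in the gas phase for the chloro member, 25.8 kcal/mol, is higher than that for the methyl member, 21.2 kcal/mol.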